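I begin where the forecaster began. It had the drawn structures, the bonds that change, the level and the medium. It had no number from the calculation: no energy, no length, no charge. I will keep to that order too. Structures come now, numbers come later.

Here is the step as drawn: `CCC[CH2:9][OH:4].C[C@@H](C(F)(F)F)[CH:3]=[O:6]>>CCC[CH:9]=[O:4].C[C@@H](C(F)(F)F)[CH2:3][OH:6]`.

The step drawn here, read from left to right, is an uncatalysed transfer of two hydrogens from an alcohol to a carbonyl group.

Partner A is `CCC[CH2:9][OH:4]`, which bears H9, H4, O4 and C9, and partner B is `C[C@H]([CH:3]=[O:6])C(F)(F)F`, which bears C3 and O6.

Now I read the drawing. C9 carries H9 and O4, and O4 carries H4. C3 is joined to O6 by a double bond. A propyl chain stands on C9. The carbon next to C3 carries a methyl group and the trifluoromethyl group. H9-C9 breaks and H9-C3 forms. O4-H4 breaks and H4-O6 forms. H9 goes from carbon to carbon. H4 goes from oxygen to oxygen. C9-O4 rises to a double bond, and C3-O6 drops to a single bond. That much anyone can see.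

The forecaster reasoned that nothing else assisted this exchange. Without help, the transition state should carry substantial charge separation. The forecaster judged a double hydrogen transfer between neutral partners to be intrinsically costly. The trifluoromethyl group should make C3 a better hydride acceptor. The forecaster expected only a small lowering of the barrier from that. The propyl chain should help the developing positive character at C9 only a little. The forecaster reasoned that one alcohol and aldehyde were being traded for another such pair. A step of that kind should be close to thermoneutral. Such a step should have a central transition state, with both hydrogens partway across. The forecaster concluded that H9-C9 would be clearly stretched at that point. It reasoned that O4-H4 started shorter and lay on the more mobile proton path, and that it would stay the shorter of the two breaking bonds.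

Now the calculation. I settle the geometry before I touch any energy. The calculation locates a saddle point with a single imaginary frequency of 1449i cm-1.

On the carbon side the path has H9-C9 measuring 1.11 Å at the reactant end of the path, and then H9-C9 measuring 1.35 Å at the transition state. The forecast of 1.36 Å for H9-C9 was 0.01 Å too long, which counts as a hit.

For the oxygen side I note O4-H4 measuring 0.97 Å at the reactant end of the path, and then O4-H4 measuring 1.15 Å at the transition state. The forecast of 1.18 Å for O4-H4 was 0.03 Å too long, which counts as a hit.

The two forming bonds are next. The saddle point has H9-C3 measuring 1.32 Å, beside H4-O6 measuring 1.24 Å. The product end has H9-C3 measuring 1.11 Å at the product end of the path, beside H4-O6 measuring 0.98 Å.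

Lengths alone stop here, and I want a second measure. The bond orders are of Wiberg's kind, in the IAO basis and the charges are IAO charges, at B3LYP-D3(BJ)/def2-SVP. The two carbon-oxygen bonds at the saddle point show a bond order of 1.30 for C9-O4 at the transition state and a bond order of 1.32 for C3-O6.

How far has each bond come? H9-C9 stands at 53% of its change in bond order, and H9-C3 stands at 51% of its change in bond order. O4-H4 stands at 46% of its change in bond order, and H4-O6 stands at 47% of its change in bond order. On average the four forming and breaking bonds stand at 49% of their change in bond order. The blind forecast that the transition state would be central holds: the transition state is central. Along the path the bonds change in one stage, and along the path H9-C9 and O4-H4 change together.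

What moves in the imaginary mode? H4-O6 makes up 32% of the stretching of the four forming and breaking bonds in the imaginary mode, and O4-H4 makes up 28% of the stretching of the four forming and breaking bonds in the imaginary mode.

The geometry is settled. Now the energies. The level is ωB97M-V/def2-TZVP//B3LYP-D3(BJ)/def2-SVP in the gas phase, the energies are given in electronic energy and a barrier is counted from the separated molecules, unless something else is named. The whole step comes with a -3.9 kcal/mol reaction energy in electronic energy between the separate, relaxed molecules of the two sides at ωB97M-V/def2-TZVP//B3LYP-D3(BJ)/def2-SVP in the gas phase. At this level the step lies further downhill than the forecaster's guess of close to thermoneutral.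

Next, what the saddle point costs each partner. The electronic distortion energy of partner A at B3LYP-D3(BJ)/def2-SVP in the gas phase, 43.6 kcal/mol, is larger than that of partner B, 15.7 kcal/mol. Against that stands an electronic interaction energy of -43.6 kcal/mol between the two distorted partners at the transition state at B3LYP-D3(BJ)/def2-SVP in the gas phase.

Which orbital pair lies closer? The gap from the HOMO of partner B to the LUMO of partner A at B3LYP-D3(BJ)/def2-SVP, 9.0 eV, is larger than the gap from the HOMO of partner A to the LUMO of partner B at B3LYP-D3(BJ)/def2-SVP, 5.9 eV.

One question remains. How high is the barrier itself? Level after level on the same structures (the saddle point and the minima on both sides, from B3LYP-D3(BJ)/def2-SVP), the barrier in electronic energy above the separated molecules in the gas phase reads 15.8 kcal/mol at B3LYP-D3(BJ)/def2-SVP, 24.7 kcal/mol at B3LYP/6-31G(d), 23.4 kcal/mol at M06-2X/6-311+G(d,p), 23.4 kcal/mol at ωB97X-D/def2-TZVP and 24.6 kcal/mol at ωB97M-V/def2-TZVP. The blind forecast of 37.0 kcal/mol for the barrier in electronic energy above the separated molecules at ωB97M-V/def2-TZVP//B3LYP-D3(BJ)/def2-SVP in the gas phase was 12.4 kcal/mol too high.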